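I look at the drawing first. `C1COC([c:7]2[cH:1][cH:8][cH:4][c:3]([O:11][CH2:12][CH:5]=[CH2:9])[cH:13]2)O1` has a six-membered carbon ring with two groups on it. C3 bears the ether oxygen O11, and O11 bears an allyl chain that runs C12, C5, C9. C7 bears a cyclic acetal. C13 stands between C3 and C7, right beside the acetal. C4 is the other ring neighbour of C3, and it stands opposite C7.

Now the bonds. O11-C12 breaks on every path. C3-O11 rises to a double bond. C5-C9 drops to a single bond, and C12-C5 rises to a double bond. So the chain end C9 must bond to a ring carbon next to C3. I see two such carbons, and that is the fork.

On paths 1 and 2, C4-C9 forms, giving `[CH2:12]=[CH:5][CH2:9][C@@H:4]1[CH:8]=[CH:1][C:7](C2OCCO2)=[CH:13][C:3]1=[O:11]` and `[CH2:12]=[CH:5][CH2:9][C@H:4]1[CH:8]=[CH:1]C(C2OCCO2)=C[C:3]1=[O:11]`. On paths 4 and 3, C13-C9 forms, giving `C=CC[C@@H]1C(=O)C=CC=C1C1OCCO1` and `C=CC[C@H]1C(=O)C=CC=C1C1OCCO1`. Each pair makes and breaks the same bonds, and its two products are drawn with opposite configuration at the new ring centre. These are mirror images, and the hand drawn is arbitrary: the reactant is achiral, so each path gives both. A shape word tells the members of a pair apart. Paths 1 and 3 go through a chair. Paths 2 and 4 go through a boat.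

What should all this do to the barriers? The forecaster reasoned that a chair would keep the allyl fragment staggered. It expected a boat to force eclipsing at either ring carbon. The forecaster argued that the acetal group would stand in the way of the incoming chain at C13. It reasoned that the acetal group would also draw electron density from C13. The forecaster judged that the gap between chair and boat should outweigh the penalty at C13. The forecaster expected that the barriers would rise from path 1 over path 3 and path 2 to path 4.

What follows is electronic energy at ωB97M-V/def2-TZVP on geometries from B3LYP-D3(BJ)/def2-SVP in the gas phase, with each barrier counted from the reactant at its lowest located minimum, wherever nothing else is named. The blind forecast that the barriers would rise in the order path 1, path 3, path 2 and path 4 does not hold: in rising order of the barrier in electronic energy above the reactant at its lowest located minimum at ωB97M-V/def2-TZVP//B3LYP-D3(BJ)/def2-SVP in the gas phase: path 3, 39.6 kcal/mol, and path 1, 40.6 kcal/mol, about the same; path 4, 44.0 kcal/mol; path 2, 45.5 kcal/mol.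

I take path 3 and path 1 as a pair: the barrier in electronic energy above the reactant at its lowest located minimum at ωB97M-V/def2-TZVP//B3LYP-D3(BJ)/def2-SVP in the gas phase of path 3 and that of path 1 lie 1.0 kcal/mol apart, which counts as about the same. Path 3 and path 1 lie too close to name a winner. Now path 3 beside path 4: the barrier in electronic energy above the reactant at its lowest located minimum at ωB97M-V/def2-TZVP//B3LYP-D3(BJ)/def2-SVP in the gas phase of path 3 lies 4.4 kcal/mol below that of path 4. Then path 3 beside path 2: the barrier in electronic energy above the reactant at its lowest located minimum at ωB97M-V/def2-TZVP//B3LYP-D3(BJ)/def2-SVP in the gas phase of path 3 lies 5.9 kcal/mol below that of path 2.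

Next I go inside the transition states. By bond order is meant the Wiberg bond order in the IAO basis, at B3LYP-D3(BJ)/def2-SVP. I begin with path 4, the boat at C13: C13-C9 stands at 36% of its change in bond order at the transition state of path 4, and O11-C12 stands at 73% of its change in bond order. O11-C12 is further along than C13-C9 at the transition state of path 4. Path 1 is the chair at C4: C4-C9 stands at 39% of its change in bond order at the transition state of path 1, and O11-C12 stands at 69% of its change in bond order. O11-C12 is further along than C4-C9 at the transition state of path 1. Path 2 is the boat at C4: C4-C9 stands at 36% of its change in bond order at the transition state of path 2, and O11-C12 stands at 74% of its change in bond order. At the transition state of path 2, C4-C9 is less advanced than O11-C12. Path 3 is the chair at C13: C13-C9 stands at 39% of its change in bond order at the transition state of path 3, and O11-C12 stands at 69% of its change in bond order. At the transition state of path 3, C13-C9 is less advanced than O11-C12.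

Where on the way does each saddle point stand? The transition state is central in all four paths. How evenly do the two bonds change? In rising order of the synchronicity at the transition state: path 2, 0.66, and path 4, 0.67, about the same; path 1, 0.73, and path 3, 0.73, about the same.

I turn to the products now. In rising order of the reaction energy in electronic energy between the reactant and the product, each at its lowest located minimum at ωB97M-V/def2-TZVP//B3LYP-D3(BJ)/def2-SVP in the gas phase: path 3, 8.3 kcal/mol, and path 4, 8.3 kcal/mol, and path 1, 8.7 kcal/mol, and path 2, 8.7 kcal/mol, about the same.

One more set of barriers remains. Path 4 has a barrier of 36.5 kcal/mol in electronic energy above the reactant at its lowest located minimum at B3LYP-D3(BJ)/def2-SVP in the gas phase on path 4. Path 1 has a barrier of 35.0 kcal/mol in electronic energy above the reactant at its lowest located minimum at B3LYP-D3(BJ)/def2-SVP in the gas phase on path 1. Path 2 has a barrier of 38.6 kcal/mol in electronic energy above the reactant at its lowest located minimum at B3LYP-D3(BJ)/def2-SVP in the gas phase on path 2. Path 3 has a barrier of 33.0 kcal/mol in electronic energy above the reactant at its lowest located minimum at B3LYP-D3(BJ)/def2-SVP in the gas phase on path 3.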